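`C[n:5]1[n:1][c:9](-c2ccco2)[o:6][c:3]1=O`

Start with what hangs on the ring atoms in the drawing. N5 carries a methyl group, C9 carries a furan ring, joined through the carbon next to the furan oxygen, and C3 carries an exocyclic carbonyl oxygen. N1 and O6 are bare ring atoms. The step as drawn: `C[n:5]1[n:1][c:9](-c2ccco2)[o:6][c:3]1=O>>C[N-:5][N+:1]#[C:9]c1ccco1.O=[C:3]=[O:6]`. As drawn, from left to right, this step is a loss of carbon dioxide from a 1,3,4-oxadiazol-2(3H)-one to a nitrile imine.

The reactant is a five-membered heterocycle, neutral as drawn. Going round it from the methylated nitrogen: N5 is bonded to N1, N1 to C9, C9 to O6, O6 to C3, and C3 back to N5. C3 is thus a carbonyl carbon flanked by N5 and O6, and C9 stands between N1 and O6 with the furan outside the heterocycle. The two bonds that break are C9-O6 and N5-C3, both of them ring bonds, with C3-O6 between them on one side. Cutting both divides the ring atoms into a pair, C3 and O6, and a chain of three, N5, N1 and C9. In the pair, C3-O6 rises to a double bond, and C3 now bears two doubly bonded oxygens: this is the carbon dioxide, `O=C=O`. In the chain, C9-N1 rises to a triple bond, C9 now bears the furan and N1 alone, N1 has a formal positive charge, and N5 has the methyl group and a formal negative charge: this is `C[N-][N+]#Cc1ccco1`.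

Geometries from B3LYP-D3(BJ)/def2-SVP; on them electronic energies in the gas phase, barriers from the reactant at its lowest located minimum. From B3LYP-D3(BJ)/def2-SVP to ωB97M-V/def2-TZVP this step's barrier goes from 51.6 kcal/mol to 58.4 kcal/mol: by +6.8 kcal/mol. Eight of ten of the 82 steps of its class computed alike show a move between +5.0 kcal/mol and +6.7 kcal/mol, with a median of +5.6 kcal/mol: this step lies over the upper end of that span. The barrier at B3LYP-D3(BJ)/def2-SVP with the class's median added came within 1.1 kcal/mol of the barrier at ωB97M-V/def2-TZVP in eight of ten or more of these steps: allow for as much on a next step of the class. For this step the sum is 57.2 kcal/mol and the barrier at ωB97M-V/def2-TZVP 58.4 kcal/mol: 1.2 kcal/mol apart, outside the allowance; without the median added the miss is 6.8 kcal/mol; this step is one of the 82 steps counted.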